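`CC[C@@:2]1(c2ccncc2)[CH2:1][C:9](=O)[O:5]1>>CC[C:2](c1ccncc1)=[CH2:1].O=[C:9]=[O:5]` and `CC[C@@:2]1(C2CC2)[CH2:1][C:9](=O)[O:5]1>>CC[C:2](C1CC1)=[CH2:1].O=[C:9]=[O:5]`.

The two reactions shown share their class: either one, taken from left to right as drawn, is a loss of carbon dioxide from a beta-lactone ([2+2] cycloreversion to an alkene).

One group is the whole change between the two structures: the 4-pyridyl member has a pyridine ring on C2, the cyclopropyl member a cyclopropane ring. The labels C1, C2, C9 and O5 stand for the same atoms in both members. Left-hand side: one molecule, with a four-membered ring. Its atoms run C2, C1, C9, O5 and close back onto C2, and C9 also carries the carbonyl oxygen outside the ring. Right-hand side: two molecules, an alkene holding C1 and C2, and carbon dioxide holding C9 and O5. Gone on the right: C1-C9 breaks, and C2-O5 breaks. New on the right: C1-C2 rises to a double bond, and O5-C9 rises to a double bond. The changed group sits directly on C2 on both sides, an atom whose bonds change: a ring atom on the left, an alkene carbon on the right. In the 4-pyridyl member, the ring carbon bonded to C2 lies opposite the ring nitrogen, which puts that nitrogen further off. In the cyclopropyl member, the ring carbon bonded to C2 is joined to the other two ring carbons.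

The four numbers rest on the structures optimised at B3LYP-D3(BJ)/def2-SVP; right-hand side less left-hand side, taken between the separate, relaxed molecules of the two sides: that is either member's reaction energy; what is compared throughout is the electronic reaction energy in the gas phase; a difference of 1.0 kcal/mol or less is too close to call; above that, the lower reaction energy is the more negative or less positive one.

The 4-pyridyl member has a reaction energy of -8.5 kcal/mol at M06-2X/def2-TZVP, the cyclopropyl member one of -5.5 kcal/mol, so that the 4-pyridyl member lies 3.0 kcal/mol lower.

At ωB97M-V/def2-TZVP, -6.5 kcal/mol is computed as the reaction energy of the 4-pyridyl member, -3.9 kcal/mol as that of the cyclopropyl member: the 4-pyridyl member is lower in reaction energy by 2.6 kcal/mol.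

The difference, the cyclopropyl member's reaction energy less the 4-pyridyl member's, is itself a reaction energy: that of a formal exchange, the cyclopropyl member's reaction run forwards and the 4-pyridyl member's run backwards.

From M06-2X/def2-TZVP to ωB97M-V/def2-TZVP, +2.0 kcal/mol is the shift of the 4-pyridyl member's reaction energy and +1.6 kcal/mol that of the cyclopropyl member's; with its sign, the difference is +3.0 kcal/mol before and +2.6 kcal/mol after the change, 0.4 kcal/mol apart.

In this class, where 196 pairs of 106 reactions are counted, a pair's difference changes by a median of 0.3 kcal/mol, against 1.7 kcal/mol for a reaction energy alone, both as sizes; in eight pairs out of ten the change is 0.5 kcal/mol or less; a lower member is named at M06-2X/def2-TZVP in 140 pairs; at ωB97M-V/def2-TZVP that member stays lower in 137, gives way in none, and the call is too close in 3; this pair was itself counted for the class.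

If a pair is a new one of this class, take the difference at ωB97M-V/def2-TZVP to be its value at M06-2X/def2-TZVP: within 0.5 kcal/mol of that value eight times out of ten; of the 140 ranked pairs the ranking survives in 137; single reaction energies are shifted at least twice as much, 1.7 kcal/mol against 0.3 kcal/mol in the median; the 0.5 kcal/mol reflects how the differences scatter, not how accurate either level is.

For this pair the rule is off by 0.4 kcal/mol, a miss within the 0.5 kcal/mol that covers eight pairs in ten; the ranking is the same both times: the 4-pyridyl member lies lower at M06-2X/def2-TZVP and at ωB97M-V/def2-TZVP.

How often such an estimate holds was counted on some computed cases of the class; for further cases it may hold less often.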